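`FC(F)C[C@:1]1([Cl:8])[N:9]=[N:7]1`

Notes to self: read the substituents off before anything else. The ring carbon C1 carries a chlorine, Cl8, and a carbon chain: a methylene group joined to C1, and beyond it a carbon with two fluorines and one hydrogen. The remaining two bonds of C1 go to the ring nitrogens N9 and N7, which have no substituents of their own. Drawn out with labels, the step is `FC(F)C[C@:1]1([Cl:8])[N:9]=[N:7]1>>FC(F)C[C:1][Cl:8].[N:9]#[N:7]`. As drawn, from left to right, this step is a loss of dinitrogen from a diazirine to a carbene.

Start with the reactant. Its ring is three-membered, one carbon and two nitrogens, held by two carbon-nitrogen single bonds and one nitrogen-nitrogen double bond. C1 has four neighbours: N9, N7, Cl8 and the methylene carbon. Nothing on the drawing tells N9 from N7: each is bonded to C1 and to the other nitrogen, with no further group. The fluorines stand on the carbon beyond the methylene group, and no bond of theirs changes. The chain is drawn the same on both sides of the arrow.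

On the right of the arrow there are two molecules. Two bonds break, C1-N9 and C1-N7, and both belong to the ring, so the ring is gone. N9-N7 rises to a triple bond, and this pair of atoms leaves as free dinitrogen. C1 now bears two groups, Cl8 and the methylene carbon, and no nitrogen.

The geometries come from B3LYP-D3(BJ)/def2-SVP; the barriers, electronic energies in the gas phase, count from the reactant at its lowest located minimum. This step's barrier reads 34.7 kcal/mol at B3LYP-D3(BJ)/def2-SVP and 30.0 kcal/mol at B3LYP-D3(BJ)/def2-TZVP, a move by -4.7 kcal/mol. In its class, 53 steps computed alike, the same change comes to -4.3 kcal/mol in the median and to between -5.3 kcal/mol and -3.4 kcal/mol in eight of ten: this step lies inside that span. The barrier at B3LYP-D3(BJ)/def2-SVP with the class's median added came within 1.0 kcal/mol of the barrier at B3LYP-D3(BJ)/def2-TZVP in eight of ten or more of these steps: allow for as much on a next step of the class. For this step too the sum came within the allowance: 30.4 kcal/mol, 0.4 kcal/mol from its barrier at B3LYP-D3(BJ)/def2-TZVP; taken as it is, the barrier at B3LYP-D3(BJ)/def2-SVP misses that at B3LYP-D3(BJ)/def2-TZVP by 4.7 kcal/mol; this step is one of the 53 steps counted.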